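Study note on this step. What the forecaster could see: the two structures, the bonds that change, the level and the medium. What it could not see: any number of the calculation. Partner A is `C[CH:7]=[C:9]=O`, which bears C7 and C9, and partner B is `COC(=O)OC[CH:8]=[O:3]`, which bears O3 and C8.

Reading the drawing: C7 carries the methyl group and is doubly bonded to C9, and C9 carries the terminal oxygen. C8 is the aldehyde carbon, doubly bonded to O3, and its other substituent is a methylene bearing the methyl carbonate group. The product is drawn with a four-membered ring. C7-C8 and C9-O3 are the two bonds that form. C7-C9 drops to a single bond. C8-O3 drops to a single bond too.

The forecaster pictured the two partners meeting in a crossed approach. It reasoned that O3 would attack C9 and that C7 would reach for C8. It judged C9 to be the strongly electrophilic site and O3 to be the best nucleophile present. From that it expected C9-O3 to be well on its way at the transition state, and it expected C7-C8 to stay long. The forecaster judged the transition state to be central overall with one bond moderately advanced and the other still long. The forecaster reasoned that closing this ring between two neutral closed-shell molecules would cost electronic energy, and that bringing two molecules together would add an entropy penalty. It expected the effects of the methyl group and the carbonate side to roughly cancel.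

Now the calculation. On its shape, the path runs in one stage. The optimised saddle point has C7-C8 measuring 2.23 Å at the transition state. The forecast of 2.30 Å for C7-C8 came out 0.07 Å too long, which counts as a hit. The oxygen side of the ring comes with C9-O3 measuring 1.88 Å. The forecast of 1.85 Å for C9-O3 came out 0.03 Å too short, which counts as a hit. For comparison, the product structure has C7-C8 measuring 1.55 Å at the product end of the path and C9-O3 measuring 1.38 Å.

How far have the bonds come? The charges are IAO charges and the bond orders are of Wiberg's kind, in the IAO basis, at B3LYP-D3(BJ)/def2-SVP. The saddle point shows C7-C8 with a bond order of 0.34 at the transition state and C9-O3 with a bond order of 0.37. Alongside them stand C7-C9 with a bond order of 1.37 and C8-O3 with a bond order of 1.42. As for progress, C7-C8 has covered 35% of the way to its product bond order, and C9-O3 has covered 36% of the way to its product bond order. At the transition state, C9-O3 and C7-C8 are about equally far along, with a synchronicity of 0.99 at the transition state. On average the two forming bonds stand at 35% of their change in bond order at the transition state. The blind forecast that the transition state would be central does not hold: this is an early transition state.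

Charge flow between the two molecules: partner A has given up 0.09 e of charge at the transition state, and partner B has taken up 0.09 e of charge at the transition state.

On to the energies. Barriers are counted from the separated molecules; unless something else is named they are given in free energy (low modes after Grimme, 1 atm), in the gas phase, at ωB97M-V/def2-TZVP//B3LYP-D3(BJ)/def2-SVP. What does it cost to bend the molecules into place? The electronic distortion energy of partner A at B3LYP-D3(BJ)/def2-SVP in the gas phase, 17.7 kcal/mol, is larger than that of partner B, 8.3 kcal/mol. Against that stands an electronic interaction energy of -8.3 kcal/mol between the two distorted partners at the transition state at B3LYP-D3(BJ)/def2-SVP in the gas phase. The electronic climb comes out as a 17.8 kcal/mol barrier in electronic energy above the separated molecules at B3LYP-D3(BJ)/def2-SVP in the gas phase. Between the two ends of the step lies a -17.5 kcal/mol reaction energy in free energy (low modes after Grimme, 1 atm) between the separate, relaxed molecules of the two sides at ωB97M-V/def2-TZVP//B3LYP-D3(BJ)/def2-SVP in the gas phase. The height that counts for this note is a 36.3 kcal/mol barrier in free energy (low modes after Grimme, 1 atm) above the separated molecules at ωB97M-V/def2-TZVP//B3LYP-D3(BJ)/def2-SVP in the gas phase. The blind forecast of 32.0 kcal/mol for the barrier in free energy (low modes after Grimme, 1 atm) above the separated molecules at ωB97M-V/def2-TZVP//B3LYP-D3(BJ)/def2-SVP in the gas phase came out 4.3 kcal/mol too low.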